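At first sight the forecaster thought the six-membered ring a poor reacting partner. The step in view is `O=c1o[cH:1][cH:4][cH:7][cH:6]1.C/[CH:5]=[CH:2]/C>>C[C@@H:5]1[C@H:6]2C(=O)O[C@H:1]([CH:4]=[CH:7]2)[C@H:2]1C`. The step drawn here, read from left to right, is a Diels-Alder reaction of a 2-pyrone with an alkene. Partner A is `O=c1[cH:6][cH:7][cH:4][cH:1]o1`, which bears C1, C4, C6 and C7, and partner B is `C/[CH:5]=[CH:2]/C`, which bears C2 and C5.

Start with what the drawing gives. In partner A, C1 carries the ring oxygen and C6 sits next to the carbonyl carbon, with C4 and C7 lying between them. In partner B, C2 and C5 make up the double bond, and each of them carries one methyl group. Two bonds form, C1-C2 and C6-C5. C7-C4 rises to a double bond. C5-C2 drops to a single bond.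

The forecaster reasoned that the ring would have to give up some of its delocalisation. It reasoned that the ester group built into the ring should pull electron density out of the four reacting carbons. The forecaster expected only weak help from the two methyl groups. The forecaster thought that substitution on both alkene carbons would add to the cost as the bonds close. The barrier should then stand above that of a simple diene with a simple alkene.

The forecaster then turned to the two new bonds. It reasoned that the two ends of the diene would differ, with oxygen at one end and the carbonyl beside the other. The forecaster expected C1 to carry the larger coefficient in the accepting orbital. The bond at C1 should therefore be the shorter one at the transition state. The forecaster expected the identical methyl groups on C2 and C5 to keep that difference moderate. With both bonds long and the barrier high, the forecaster judged the transition state central.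

Now to the calculation, where unless something else is named, an energy here is an electronic energy at M06-2X/def2-TZVP on geometries from B3LYP-D3(BJ)/def2-SVP in the gas phase and a barrier is counted from the separated molecules. The path runs in one stage. The overall step comes with a -26.7 kcal/mol reaction energy in electronic energy between the separate, relaxed molecules of the two sides at M06-2X/def2-TZVP//B3LYP-D3(BJ)/def2-SVP in the gas phase. Next comes the climb to the saddle point. Level after level on the same structures (the saddle point and the minima on both sides, from B3LYP-D3(BJ)/def2-SVP), the barrier in electronic energy above the separated molecules in the gas phase reads 17.9 kcal/mol at B3LYP-D3(BJ)/def2-SVP, 28.8 kcal/mol at B3LYP/6-31G(d), 18.8 kcal/mol at M06-2X/6-311+G(d,p), 24.4 kcal/mol at ωB97X-D/def2-TZVP and 21.3 kcal/mol at M06-2X/def2-TZVP. The blind forecast of 28.0 kcal/mol for the barrier in electronic energy above the separated molecules at M06-2X/def2-TZVP//B3LYP-D3(BJ)/def2-SVP in the gas phase turned out 6.7 kcal/mol too high.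

What does each molecule pay to reach that point? The electronic distortion energy of partner B at B3LYP-D3(BJ)/def2-SVP in the gas phase, 14.8 kcal/mol, is smaller than that of partner A, 23.4 kcal/mol. Once bent into shape, the two molecules meet with an electronic interaction energy of -20.3 kcal/mol between the two distorted partners at the transition state at B3LYP-D3(BJ)/def2-SVP in the gas phase.

The geometry of the saddle point comes next. The optimised structure has C6-C5 at 2.29 Å at the transition state. The forecast of 2.28 Å for C6-C5 turned out 0.01 Å too short, which counts as a hit. At the other end of the diene, the same structure has C1-C2 at 2.14 Å. The forecast of 2.18 Å for C1-C2 turned out 0.04 Å too long, which counts as a hit. For comparison, the product end of the path has C6-C5 at 1.57 Å at the product end of the path and C1-C2 at 1.55 Å.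

How far have the bonds come at that point? For this question, the charges are IAO charges and the bond orders are of Wiberg's kind, in the IAO basis, at B3LYP-D3(BJ)/def2-SVP. The bond order of C6-C5 at the transition state, 0.34, is smaller than that of C1-C2, 0.42. Inside the ring, the computed structure has a bond order of 1.49 for C7-C4 at the transition state, beside a bond order of 1.36 for C6-C7 and a bond order of 1.33 for C4-C1. The old double bond of the butene stands at a bond order of 1.44 for C5-C2.

The frontier orbitals of the separate molecules come next. The gap from the HOMO of partner A to the LUMO of partner B at B3LYP-D3(BJ)/def2-SVP, 7.4 eV, is larger than the gap from the HOMO of partner B to the LUMO of partner A at B3LYP-D3(BJ)/def2-SVP, 4.7 eV. Charge moves between the two molecules as well: partner A has taken up 0.09 e of charge at the transition state, and partner B has given up 0.09 e of charge at the transition state.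

That leaves the position of the saddle point along the path. C6-C5 has made 36% of its change in bond order at the transition state, and C1-C2 has made 43% of its change in bond order. The two forming bonds have made 39% of their change in bond order on average. The blind forecast that the transition state would be central does not hold: the transition state is early.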